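In `O=[S@:7]1[CH2:8][C:2](c2ccc(F)cc2)=[CH:1][CH2:9][O:3]1>>O=[S:7]=[O:3].Fc1ccc([C:2](=[CH2:8])[CH:1]=[CH2:9])cc1`, the bonds C8-S7 and C9-O3 break, C8-C2 rises to a double bond, C1-C9 rises to a double bond, O3-S7 rises to a double bond, and C2-C1 drops to a single bond. The step drawn here, read from left to right, is a retro-hetero-Diels-Alder loss of sulfur dioxide from a sultine to a diene.

The reactant `O=[S@:7]1[CH2:8][C:2](c2ccc(F)cc2)=[CH:1][CH2:9][O:3]1` is a ring of six atoms, which run S7, C8, C2, C1, C9 and O3 in that order. Sulfur S7 carries one oxygen outside the ring, doubly bonded, and it is drawn with a defined configuration. Inside the ring, S7 has two single bonds, one to the methylene carbon C8 and one to the ring oxygen O3. O3 is joined in turn to the second methylene carbon, C9. Between the two methylene carbons lies the one carbon-carbon double bond of the ring, C2-C1. C2 carries the para-fluorophenyl group and C1 carries a single hydrogen. The two methylene carbons are therefore different as drawn: C8 is attached to sulfur and stands next to the aryl-bearing carbon, while C9 is attached to oxygen and stands next to the carbon with the hydrogen.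

The ring opens at two places and gives two molecules. One is `O=S=O`, whose sulfur bears two doubly bonded oxygens and has lost its defined configuration. The other is the open diene `[CH2:9]=[CH:1][C:2](=[CH2:8])c1ccc(F)cc1`, with C8 and C9 as its methylene ends and the aryl group on C2. In the calculation, the reacting atoms at the saddle point form a ring of six atoms, exo in shape.

Both barriers are electronic energies in the gas phase, counted from the reactant at its lowest located minimum, on geometries from B3LYP-D3(BJ)/def2-SVP. This step's barrier is 21.2 kcal/mol at B3LYP/def2-SVP and 20.8 kcal/mol at B3LYP-D3(BJ)/def2-SVP: it moves by -0.4 kcal/mol. Eight of ten of the 96 steps of its class computed alike show a move between -2.0 kcal/mol and +0.1 kcal/mol, with a median of -0.5 kcal/mol: this step lies inside that span. The class's median move, -0.5 kcal/mol, is small: what counts on a next step of this class computed alike is the allowance: the barrier at B3LYP/def2-SVP with the median added came within 1.5 kcal/mol of the barrier at B3LYP-D3(BJ)/def2-SVP in eight of ten or more of these steps. This step's own sum, 20.7 kcal/mol, misses its barrier at B3LYP-D3(BJ)/def2-SVP by 0.1 kcal/mol: within the allowance; without the median added the miss is 0.4 kcal/mol; this step is itself among the 96 steps counted.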